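`[Au+:4]<-1(<-[C:3]2N(C=CN2c2c(C)cc(cc2C)C)c2c(cc(C)cc2C)C)<-[CH:1]#[C:6]1CN[C:2]([C@H]1CCN(C1)c1cc(Cl)cc(Cl)c1)=[O:5]`

We begin with the organic partner, an alkyne C1-C6 held on Au4, with hydrogen on C1 and a methylene on C6 that leads through an amide nitrogen to C2-O5, while C2 carries a pyrrolidine ring whose nitrogen bears a dichlorophenyl group: `[Au+:4]<-1(<-[C:3]2N(C=CN2c2c(C)cc(cc2C)C)c2c(cc(C)cc2C)C)<-[CH:1]#[C:6]1CN[C:2]([C@H]1CCN(C1)c1cc(Cl)cc(Cl)c1)=[O:5]>>[Au:4](<-[C:3]1N(c2c(cc(C)cc2C)C)C=CN1c1c(cc(cc1C)C)C)/[CH:1]=[C:6]1\C[NH+]=[C:2]([C@H]2CCN(c3cc(Cl)cc(Cl)c3)C2)[O:5]1`. The step is the closure of a five-membered ring by an amide oxygen on a gold-bound alkyne. An arrow in the drawing marks a ligand atom that lends electrons to the metal, and neighbouring carbons with arrows are held side-on as one unit. A neural network potential named OrbMol v2 gave both energies and geometries. The ligands of Au4 at the start include a dimesityl imidazolylidene carbene. Only this one step of the cycle was computed. As drawn, C6-O5 forms, and Au4-C6 breaks. After the step we draw a new ring through C6, O5, C2, the amide nitrogen and the methylene, with C1 on Au4 as a vinyl carbon. The whole is a cation with one charge, taken without a counterion.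

The forecaster saw the structures, the type of step, the method and a remark on the start, but no number. The forecaster took the carbene as a strong donor that left the cationic metal a little less electrophilic, yet still able to pull enough charge from the alkyne to activate it. The forecaster reasoned that the tether brought O5 to the internal carbon C6 while gold slipped toward C1, an easy slide with only hydrogen on C1 and a strong vinyl gold bond at its end. The amide oxygen counted as a good nucleophile, and the growing positive charge was pictured spreading over O5, C2 and the nitrogen. Bending the chain cost some strain, but the charge only moved within one cation, and the forecaster settled on a modest barrier. The forecaster judged the step clearly downhill, with new carbon-oxygen and gold-carbon sigma bonds in place of a side-on contact and an alkyne pi bond, offset in part by ring strain and the protonated ring nitrogen. That release led the forecaster to an early saddle point, with the forming bond still long and gold already well slipped.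

Where does the forming bond stand at the saddle point? C6-O5 runs from 2.04 Å in the transition state to 1.48 Å after the step. For C6-O5 in the transition state the forecast was 2.05 Å, 0.01 Å too long. Au4-C6 is 2.27 Å before the step, 2.73 Å in the transition state and 2.98 Å after the step. The guess of 2.80 Å for Au4-C6 at the saddle proved 0.07 Å too long. Au4-C1 goes from 2.21 Å before the step to 2.09 Å in the transition state and to 2.04 Å after the step. At the saddle point the angle Au4-C1-C6 comes to 107°; it is 77° before the step and 124° after the step. Before the step C1-C6 is 1.22 Å, at the saddle point 1.25 Å, after the step 1.31 Å. OrbMol v2 approximates ωB97M-V/def2-TZVPD, and a small network trained at this level on similar steps corrected the electronic energies. What does the closure cost us? Gas-phase electronic energy is meant, counted from the first minimum, where nothing else is named. We find a saddle point 10.2 kcal/mol above the start in electronic energy. A single initial conformer lies behind the barrier. The guess of 10.0 kcal/mol for the barrier in electronic energy turned out 0.2 kcal/mol too low. We also write down an activation barrier of 9.9 kcal/mol in free energy (298 K, one atmosphere, low modes after Grimme). Thermal terms come from the potential without the correction. Counted from the start, the final form is 1.8 kcal/mol lower in electronic energy. In free energy at 298 K, the end minus the start is -0.8 kcal/mol. For the end minus the start in electronic energy the forecast stood at -13.0 kcal/mol, 11.2 kcal/mol too low.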